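What sits on and next to the reacting atoms in `CC(=O)OC[C:7]#[C:3][CH2:8][O:1][S:4]C>>CC(=O)OC[C:7]([S@:4](C)=[O:1])=[C:3]=[CH2:8]`? On the left, C8 is a methylene carbon bonded to C3 and O1. O1 is joined to S4, and S4 carries a methyl group. C3 and C7 are the two carbons of the triple bond, and C7 bears a methylene group whose oxygen belongs to an acetate ester.

As drawn, from left to right, this step is a [2,3]-sigmatropic rearrangement of a propargylic sulfenate to an allenyl sulfoxide.

What is each molecule? The reactant `C[S:4][O:1][CH2:8][C:3]#[C:7]COC(C)=O` is an open chain with the acetate ester at one end and the methyl group on sulfur at the other. The product `[CH2:8]=[C:3]=[C:7](COC(C)=O)[S@:4](C)=[O:1]` is also an open chain. In it, C8 is a terminal methylene carbon, C3 is the middle carbon of the allene, and C7 is the allene carbon that bears sulfur and the methylene group of the ester side. S4 has three bonded partners: the methyl group, O1 and C7. Its configuration is drawn as defined.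

Which bonds differ between the two sides? C7-S4 forms as a new bond, and C8-O1 breaks. C3-C8 rises to a double bond, and so does O1-S4. C7-C3 drops to a double bond.

The two levels differ in how the energy is computed, not in the structures: the geometries are those of B3LYP-D3(BJ)/def2-SVP; a reaction energy is the difference between the reactant and the product, each at its lowest located minimum; the comparison is of electronic energies in the gas phase.

This step's reaction energy reads -1.1 kcal/mol at M06-2X/def2-TZVP and -4.3 kcal/mol at ωB97M-V/def2-TZVP, a shift of -3.2 kcal/mol.

Among the 138 steps counted for this class, shifts run from -3.4 kcal/mol to -1.9 kcal/mol in eight cases of ten, with a median of -2.6 kcal/mol; this step, not one of those counted, lies inside that span.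

For a further step of this class, the reaction energy at ωB97M-V/def2-TZVP is estimated as the one at M06-2X/def2-TZVP less 2.6 kcal/mol, allowing 0.8 kcal/mol, as far as that span reaches from the median; what the margin covers is the shift's spread among the counted steps, not the error of either level.

On this step: -1.1 kcal/mol less 2.6 kcal/mol gives -3.7 kcal/mol; at ωB97M-V/def2-TZVP the calculation gives -4.3 kcal/mol, 0.6 kcal/mol away, inside the margin; if the 2.6 kcal/mol is left out, the gap comes to 3.2 kcal/mol.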